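I read the drawing for what hangs on each atom that has to react: `C/[N+:1]([CH2-:9])=[CH:4]/C#N.FC(F)(F)C(F)(F)[CH:5]=[CH2:7]>>C[N:1]1[CH2:9][C@H:5](C(F)(F)C(F)(F)F)[CH2:7][C@H:4]1C#N`. On the left stands `C/[N+:1]([CH2-:9])=[CH:4]/C#N`, with a chain of three reacting atoms: C9, N1 and C4. C9 is a methylene end with two hydrogens and the formal negative charge. N1, in the middle, carries the formal positive charge and a methyl group. C4 carries one hydrogen and a cyano group, and a double bond joins it to N1 as drawn. The two ends of the chain are therefore different: one has hydrogens alone, the other has a cyano group. The partner is `FC(F)(F)C(F)(F)[CH:5]=[CH2:7]`, an alkene with two reacting carbons. C7 is its methylene end, with two hydrogens. C5 carries one hydrogen and a pentafluoroethyl group. That group is attached through a carbon with two fluorines, and a trifluoromethyl group stands on that carbon in turn.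

The step drawn here, read from left to right, is a 1,3-dipolar cycloaddition of an azomethine ylide to an alkene.

The product is `C[N:1]1[CH2:9][C@H:5](C(F)(F)C(F)(F)F)[CH2:7][C@H:4]1C#N`, a ring of five atoms: N1, C9, C5, C7 and C4. Two bonds form, and no bond breaks. C4-C7 forms between the carbon with the cyano group and the methylene end of the alkene. C9-C5 forms between the methylene end of the chain and the carbon with the pentafluoroethyl group. Each new bond has one carbon from each molecule. C7-C5, the double bond of the alkene, drops to a single bond, and so does N1-C4, the double bond of the chain. Every substituent stays on its atom: N1 keeps its methyl group, C4 its cyano group and C5 its pentafluoroethyl group. In the ring, C7 is joined to both substituted carbons, C4 and C5, while C9 stands between N1 and C5. C4 and C5 are drawn as stereocentres, each with one hydrogen. The product carries no formal charges. The transition state of this step has the endo shape. The calculation followed the path from the saddle point down to both ends. How far have C4-C7 and C9-C5 come at the saddle point, and where does this step stand among its like?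

Counted from the complex of the two partners, the energies are electronic, at B3LYP-D3(BJ)/def2-SVP in the gas phase; how far a bond has come is measured by the share made of its change in Wiberg bond order from end to end of the path. 3.4 kcal/mol is the barrier, -47.3 kcal/mol the reaction energy. At the saddle point C4-C7 measures 2.42 Å (bond order 0.27) and C9-C5 measures 2.41 Å (bond order 0.26). On the mean the two forming bonds have come 25% of their way at the saddle point; the 258 steps of its class computed alike show a median of 27%, eight of ten between 20% and 30%: this step lies inside that span. These steps split at their median reaction energy, -43.0 kcal/mol: the more downhill half has its saddle points at a median of 26%, the other half at 27%: within a point of each other: in this class the two halves do not part; this step is of the more downhill half. Beside two other classes computed alike, from the most downhill on, each with its median reaction energy and the median of how far the bonds have come at its saddle points: this step's class, 258 steps: -43.0 kcal/mol, 27%; a [3,3]-sigmatropic rearrangement of an allylic imidate to an amide (the Overman type), 90 steps: -19.1 kcal/mol, 45%; a [1,7]-sigmatropic hydrogen shift, 67 steps: -3.7 kcal/mol, 49%. Within 7 points of the median of this step's class: there lie eight of ten or more of its steps, and so much a next step of the class has to allow for. On the same geometries the more reliable ωB97M-V/def2-TZVP puts this step's reaction energy about 6 kcal/mol lower than B3LYP-D3(BJ)/def2-SVP does, which would make it about -53 kcal/mol. At ωB97M-V/def2-TZVP the median reaction energy for this step's class would be about -52 kcal/mol in place of -43.0 kcal/mol.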